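The case is `C[C:2]1=[C:1](c2ccoc2)[C@H:6]2CC[C@@H:5]1[C:3]2=[O:7]>>C[C:2]1=[CH:5]CC[CH:6]=[C:1]1c1ccoc1.[C-:3]#[O+:7]`. Two bonds have to break, C6-C3 and C5-C3, both of them bonds to the carbonyl carbon C3, and no new bond joins atoms that were apart. The reactant is a ketone in which C3, double-bonded to O7, is held between C5 and C6. C5 and C6 each carry one hydrogen, and a chain of two methylene groups gives them a second link. C5 is bonded to C2 and C6 to C1, and C1 and C2 share the carbon-carbon double bond of the ring. C2 bears a methyl group; C1 bears a furan ring, attached through a carbon that is not bonded to the ring oxygen. With its two bonds broken, C3 departs with O7 as carbon monoxide, drawn with a triple bond between the two atoms. The molecule left behind is a diene with a ring of six carbon atoms. In it, C6-C1 rises to a double bond, C2-C5 rises to a double bond, and C1-C2 drops to a single bond, and C5 and C6 are now alkene carbons, each with its hydrogen.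

53 reactions that we have computed ourselves make up a card (the numbers of one class's reactions, counted together) of this reaction's class: each is, as drawn, a cheletropic loss of carbon monoxide from a cyclic ketone to a diene; all of them start from a norborn-2-en-7-one with hydrogen or a methoxy, methoxycarbonyl, methyl, phenyl or trifluoromethyl group on a double-bond carbon of the ring; they have 14 to 20 non-hydrogen atoms in all. From member to member of the card the group on the other double-bond carbon changes. Energies are electronic energies at ωB97M-V/def2-TZVP//B3LYP-D3(BJ)/def2-SVP in the gas phase; a barrier counts from the minimum at the reactant end of the path. Eight of ten barriers of the card lie between 36.0 kcal/mol and 39.9 kcal/mol; the median is 37.9 kcal/mol. The card's test on itself: each member is left out in turn and given the median of the others; the mean absolute error is 1.2 kcal/mol, and 81% of the estimates lie within two kcal/mol. Made without this reaction, the estimate is 37.9 kcal/mol. The calculation on this reaction itself puts the barrier at 40.0 kcal/mol. This barrier lies at the upper edge of the span in which eight of ten of the card's barriers lie, within 0.1 kcal/mol of that end. Estimate and calculation lie 2.1 kcal/mol apart, the estimate too low; on the mean the card errs by 1.2 kcal/mol, so this miss is the larger. For the two breaking bonds the card keeps two counts: one of the shorter and one of the longer in each reaction; at the saddle point, in eight of ten of the card's reactions the shorter breaking bond (C6-C3 here) measures between 2.03 Å and 2.10 Å; the card's estimate is 2.07 Å, the calculated length 2.06 Å; in eight of ten of the card's reactions the longer breaking bond (C5-C3 here) measures between 2.11 Å and 2.23 Å; the card's estimate is 2.14 Å, the calculated length 2.16 Å.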